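All the forecaster could see was the drawing of the two molecules, the bonds that change, the level and the medium, and what was being asked. No number from the calculation was in its hands. The drawing it worked from is this: `[CH2:4]=[O+:1][O-:3].CC(C)(C)[CH:7]=[CH2:2]>>CC(C)(C)[C@@H:7]1[CH2:4][O:1][O:3][CH2:2]1`. As drawn, from left to right, this step is a 1,3-dipolar cycloaddition of a carbonyl oxide to an alkene. Partner A is `[CH2:4]=[O+:1][O-:3]`, which bears O1, O3 and C4, and partner B is `[CH2:2]=[CH:7]C(C)(C)C`, which bears C2 and C7.

Read it as you would any drawing before planning a reaction. In partner A, C4 is the carbon end of a three-atom chain. It is joined to O1, which carries the positive formal charge, and O3 at the far end carries the negative one. In partner B, C7 bears the tert-butyl group and C2 is the plain methylene end of the double bond. Two bonds form, C4-C7 and O3-C2. C4-O1 drops to a single bond. C7-C2 drops to a single bond too. The drawn product is a five-membered ring holding two oxygens next to each other, with the tert-butyl group on one ring carbon.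

From these structures the forecaster judged partner A to be highly reactive, with small orbital gaps to simple alkenes. It reasoned that the barrier should be low and that the transition state should lie well before the product. Both forming bonds would still be long at that point. The forecaster reasoned that the tert-butyl group on C7 would get in the way of C4. That should leave C4-C7 as the longer of the two, and the oxygen end should lead with a shorter bond to the open methylene carbon C2. It reasoned that weak attraction during the approach would bring the barrier down further. It concluded that the transition state would be early, with a short oxygen-carbon contact, a stretched carbon-carbon contact and a small barrier.

Now to the calculation, and height comes before shape. Barriers are counted from the separated molecules; unless something else is named they are given in electronic energy, in the gas phase, at ωB97M-V/def2-TZVP//B3LYP-D3(BJ)/def2-SVP. The saddle point can be read from two starting points. The calculation gives a barrier of 4.9 kcal/mol in electronic energy above the complex of the two partners at ωB97M-V/def2-TZVP//B3LYP-D3(BJ)/def2-SVP in the gas phase. The second figure for the same saddle point is a barrier of -0.5 kcal/mol in electronic energy above the separated molecules at ωB97M-V/def2-TZVP//B3LYP-D3(BJ)/def2-SVP in the gas phase. The blind forecast of 4.0 kcal/mol for the barrier in electronic energy above the separated molecules at ωB97M-V/def2-TZVP//B3LYP-D3(BJ)/def2-SVP in the gas phase was 4.5 kcal/mol too high. The minus sign means that the saddle point lies below the separated molecules, which first bind to a complex 5.4 kcal/mol below them.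

Next comes the price of getting each molecule ready to react. The electronic distortion energy of partner A at B3LYP-D3(BJ)/def2-SVP in the gas phase, 3.9 kcal/mol, and that of partner B, 3.3 kcal/mol, are about the same. Against that cost stands an electronic interaction energy of -11.3 kcal/mol between the two distorted partners at the transition state at B3LYP-D3(BJ)/def2-SVP in the gas phase.

Then the shape of the saddle point, which a synthetic chemist reads like a drawing. The optimised structure has C4-C7 at 2.44 Å at the transition state. The forecast of 2.40 Å for C4-C7 was 0.04 Å too short, which counts as a hit. On the oxygen side the structure has O3-C2 at 2.38 Å. The forecast of 2.10 Å for O3-C2 was 0.28 Å too short. For scale, the finished ring has C4-C7 at 1.55 Å at the product end of the path and O3-C2 at 1.42 Å.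

Lengths alone leave open how much bonding is there, and the next question is how far the old and new bonds have moved. By bond order is meant the Wiberg bond order in the IAO basis, by charge the IAO charge, at B3LYP-D3(BJ)/def2-SVP. The two new bonds come with a bond order of 0.22 for C4-C7 at the transition state and a bond order of 0.20 for O3-C2. The two bonds drawn double on the left have a bond order of 1.41 for C4-O1 and a bond order of 1.71 for C7-C2. Between the molecules, partner A has taken up 0.08 e of charge at the transition state. The structure has a synchronicity of 0.96 at the transition state. The two forming bonds have made 21% of their change in bond order on average at the transition state. The blind forecast that the transition state would be early holds: the saddle point is early.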